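`CO[C:4]1=[C:1](C2OCCO2)[CH2:5][S:8](=O)(=O)[CH2:2]1>>CO[C:4]([C:1](C1OCCO1)=[CH2:5])=[CH2:2].O=[S:8]=O`

`CO[C:4]1=[C:1](F)[CH2:5][S:8](=O)(=O)[CH2:2]1>>CO[C:4]([C:1](F)=[CH2:5])=[CH2:2].O=[S:8]=O`

As drawn, from left to right, either reaction is a cheletropic loss of sulfur dioxide from a 3-sulfolene to a diene.

One group on C1 is all that separates the two starting materials: the 1,3-dioxolan-2-yl member carries a five-membered ring with two oxygens, joined to C1 through the carbon between those oxygens, and the fluoro member carries a single fluorine atom on C1. Everything else in the two molecules is identical. Each starting material is built on a five-membered ring of C4, C1, C5, S8 and C2. S8 is the ring sulfur, with two oxygens double-bonded to it, and its ring neighbours are the methylene carbons C5 and C2. C4 and C1 share the ring double bond, and C4 carries a methoxy group. In both reactions two bonds break, C5-S8 and C2-S8, and none forms. C5-C1 rises to a double bond, C4-C2 rises to a double bond, and C1-C4 drops to a single bond. The changed group sits on C1, an atom in the carbon-carbon bonds just named, with no bond to S8 of its own. C1 is next to C5, and two bonds from C2 through C4. The products are sulfur dioxide, made of S8 and its two oxygens, and an open-chain diene with the methoxy group on C4, the changed group on C1, and C2 and C5 as methylene ends.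

A gap is called only where it is larger than 1.0 kcal/mol; either member's barrier starts from the reactant at its lowest located minimum; all barriers here come from one level, B3LYP-D3(BJ)/def2-SVP, in the gas phase; no structure is optimised anew for the other kind of energy: geometries and harmonic frequencies are those of B3LYP-D3(BJ)/def2-SVP; for the free energies every molecule counts as an ideal gas at 1 atm and 298.15 K. In electronic energy the calculation gives 17.0 kcal/mol for the 1,3-dioxolan-2-yl member and 19.5 kcal/mol for the fluoro member; between the two lies a gap of 2.5 kcal/mol, the 1,3-dioxolan-2-yl member being the lower. The 1,3-dioxolan-2-yl member's barrier stands at 16.5 kcal/mol and the fluoro member's at 17.2 kcal/mol in free energy: the two lie 0.7 kcal/mol apart, too close to call. With the change of the kind of energy the 1,3-dioxolan-2-yl member's barrier moves by -0.5 kcal/mol and the fluoro member's by -2.3 kcal/mol; the gap, the fluoro member's barrier less the 1,3-dioxolan-2-yl member's, goes from +2.5 kcal/mol to +0.7 kcal/mol: a move of 1.8 kcal/mol. Over 397 counted pairs, made of 293 reactions of this class, a barrier's move has a median size of 2.5 kcal/mol, a gap's move one of 0.4 kcal/mol, and eight of ten gaps move by no more than 1.2 kcal/mol; among the 225 pairs with a called gap in electronic energy the order is the same in free energy for 179, the other way round for none and too close to call for 46; this pair is among those counted. With a further pair of the class in view, the gap in free energy is estimated as the gap in electronic energy, plus or minus 1.2 kcal/mol in eight cases of ten; a barrier by itself moves by 2.5 kcal/mol in the median, at least twice as far as a gap (0.4 kcal/mol); none of these numbers says how accurate the harmonic treatment is. Here the gap moves by 1.8 kcal/mol, which is beyond the allowance of 1.2 kcal/mol; and the order that is called in electronic energy cannot be called in free energy.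

How often such an estimate holds was counted on some computed cases of the class; for further cases it may hold less often.

Outside that comparison, on the same geometries, the more reliable ωB97M-V/def2-TZVP gives electronic barriers of 32.1 kcal/mol for the 1,3-dioxolan-2-yl member and 32.4 kcal/mol for the fluoro member. By those values the two barriers are too close to rank. In free energy, by the same corrections as above, they become 31.6 kcal/mol for the 1,3-dioxolan-2-yl member and 30.1 kcal/mol for the fluoro member, so there the fluoro member has the lower barrier.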